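First the drawing, the whole step with its labels: `CC(=O)/[CH:6]=[N+:2](\C)[CH2-:9].C/[CH:5]=[CH:7]\C(F)(F)F>>CC(=O)[C@@H:6]1[N:2](C)[CH2:9][C@@H:7](C(F)(F)F)[C@H:5]1C`. I go through the left side atom by atom. C6 carries a carbonyl group and one hydrogen. That carbonyl group has a methyl group on its own carbon. C6 is doubly bonded to N2. N2 carries a methyl group and a formal positive charge. N2 also holds C9, a methylene end with a formal negative charge. So C6, N2 and C9 make up the dipole, with C6 and C9 as its two ends. The partner is an alkene. C5 carries a methyl group and one hydrogen. C7 carries a trifluoromethyl group and one hydrogen. C5 and C7 are joined by the double bond.

Now the right side. C6 is bonded to C5, and C9 is bonded to C7. Two bonds form: C6-C5 and C9-C7. C5-C7 drops to a single bond, and so does C6-N2. N2 carries no formal charge there. The product has one ring of five atoms, with one nitrogen in it. All three methyl groups, the carbonyl group and the trifluoromethyl group are drawn alike on both sides.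

The step drawn here, read from left to right, is a 1,3-dipolar cycloaddition of an azomethine ylide to an alkene.

The transition state on this path is exo, and s-cis at the carbonyl group on C6. Before I walk the path, I fix the terms. Unless the sentence names something else, read every energy as electronic energy at B3LYP-D3(BJ)/def2-SVP in the gas phase and every barrier as measured from the complex of the two partners. By bond order is meant the Wiberg bond order in the IAO basis, by charge the IAO charge.

Where does the transition state lie? The transition state lies at 38% of the stretch of the path in which the bonds change. I read C6-C5 and C9-C7 there. In the calculation, the point at 38% of the stretch of the path in which the bonds change has an electronic energy at B3LYP-D3(BJ)/def2-SVP in the gas phase of 4.7 kcal/mol above the complex of the two partners, with 2.45 Å for C6-C5 (bond order 0.26), 2.31 Å for C9-C7 (0.30).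

How high is that climb? It comes out as a barrier of 4.7 kcal/mol at B3LYP-D3(BJ)/def2-SVP in the gas phase, in electronic energy, above the complex of the two partners. Beside it stands a barrier of 7.1 kcal/mol at ωB97M-V/def2-TZVP//B3LYP-D3(BJ)/def2-SVP in the gas phase, in electronic energy, above the complex of the two partners.

How far have the two forming bonds come there? The two forming bonds have made 27% of their change in bond order at the transition state, on average: by that measure (under 40% early, over 60% late) it is early; where it lies on the way, in per cent of the stretch, is another measure. The path has a single stage.

Then I read C6-C5 and C9-C7 once more. In the calculation, the point at 100% of the stretch of the path in which the bonds change has an electronic energy at B3LYP-D3(BJ)/def2-SVP in the gas phase of 33.3 kcal/mol below the complex of the two partners, with 1.68 Å for C6-C5 (bond order 0.89), 1.59 Å for C9-C7 (0.94).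

From the point at 100% of that stretch the energy has 10.6 kcal/mol yet to fall to the minimum at the product end of the path. The step has a -43.9 kcal/mol reaction energy at B3LYP-D3(BJ)/def2-SVP in the gas phase, in electronic energy, between the minima at the two ends of the path. For steps of this kind the more reliable ωB97M-V/def2-TZVP puts the reaction energy about 9 kcal/mol lower than B3LYP-D3(BJ)/def2-SVP does, which would make it about -53 kcal/mol for this step.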